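The step under discussion is `CC(C)O[C:10]1=[CH:9][C:4](=[O:3])[C:6](=[O:8])[O:2]1>>CC(C)O[C:10]([CH:9]=[C:4]=[O:3])=[O:2].[C-:6]#[O+:8]`. The reactant `CC(C)O[C:10]1=[CH:9][C:4](=[O:3])[C:6](=[O:8])[O:2]1` is a five-membered ring of four carbons and one oxygen. An isopropoxy group sits on C10, the ring carbon that is also bonded to O2, so C10 carries two oxygens. Next to it stands C9, which bears the one hydrogen on the ring and is joined to C10 by the ring's one carbon-carbon double bond. C4 carries the ketone oxygen O3. C6 carries O8 and is bonded to O2, so C6, O8 and O2 make up the ester link of the ring. C4 and C6 are adjacent, which places two carbonyl groups next to each other.

These connections show what the drawn products demand. C6 is held in the ring by two bonds, O2-C6 and C6-C4, and its remaining partner is O8. Both of these ring bonds break, the ring opens, and C6 leaves with O8 as carbon monoxide, `[C-:6]#[O+:8]`. C6-O8, a double bond in the reactant, is a triple bond in this product, with formal charges of opposite sign on C6 and O8. What remains is the open chain `CC(C)O[C:10](=[O:2])[CH:9]=[C:4]=[O:3]`. O2 stays on C10, and O2-C10 rises to a double bond, which makes C10 the carbonyl carbon of an isopropyl ester. C9-C10 drops to a single bond. C4-C9 rises to a double bond, and with O3 drawn doubly bound to C4 on both sides, the chain ends in a ketene. No bond forms between atoms that were apart in the reactant. The drawings do not say how far each change has gone at the saddle point, and that is left open here. The question taken up is the height of the barrier at this one saddle point.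

Each number in a solvent rests on single points at the gas-phase geometries, in electronic energy at B3LYP-D3(BJ)/def2-SVP, and is set against the gas phase; the barrier is counted from the minimum at the reactant end of the path; up to 0.5 kcal/mol counts as about the same. The calculation gives a barrier of 18.2 kcal/mol in the gas phase. Acetonitrile raises the barrier by 4.1 kcal/mol in the conductor-like model and raises it by 5.0 kcal/mol in SMD. Toluene raises the barrier by 2.2 kcal/mol in the conductor-like model and raises it by 2.9 kcal/mol in SMD. Of the two solvents in the conductor-like model, acetonitrile gives the higher barrier, by 1.9 kcal/mol. The charges are IAO charges. The labelled atoms are the ring atoms O2, C4, C6, C9 and C10 and the carbonyl oxygens O3 and O8: O2-C6 and C6-C4 break, O2-C10 and C4-C9 rise to double bonds, C9-C10 drops to a single bond, C6-O8 rises to a triple bond, and C4-O3, drawn double on both sides, also changes in computed bond order. The labelled atoms bear about as much charge, whatever its sign, at the transition state as at the reactant end of the path. In every 100 steps computed alike whose labelled atoms bear about as much charge, signs aside, at the transition state, acetonitrile in the conductor-like model lowers the barrier in 48, raises it in 17 and leaves it about the same in 35: this step belongs to the 17 with the higher barrier; in SMD acetonitrile raises this step's barrier.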